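Start with what is drawn. The diazo compound `CC(=O)[CH:8]=[N+:2]=[N-:3]` carries an acetyl group on C8, the carbon end of its three-atom unit; N3 is the free nitrogen end. The alkene `C/[CH:7]=[CH:9]/CO` is trans, with a methyl group on C7 and a hydroxymethyl group on C9. In the product `CC(=O)[C@H:8]1[N:2]=[N:3][C@H:7](C)[C@H:9]1CO` the ring has five members. C8-C9 forms and N3-C7 forms, and C9-C7 and C8-N2 each drop to a single bond. The reacting atoms form a ring of five atoms at the saddle point, and there the acetyl carbonyl group is s-trans to the reacting C8-N2 double bond.

How high is the climb? The forecaster reasoned that the acetyl group pulls electron density out of the diazo unit. It reasoned that the alkene, with only alkyl-type groups, would be unactivated, so that neither partner should attack the other eagerly. The forecaster expected the two groups on the alkene to get in the way at both new bonds and to slow the step further. The forecaster judged the s-trans shape an ordinary, slightly disadvantaged arrangement. For the reaction energy, it expected a strong release from trading two pi bonds for two sigma bonds. The forecaster thought that the loss of conjugation between carbonyl and diazo unit would trim that release, and that eclipsing around the substituted ring would trim it as well.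

A word on conventions comes now: unless something else is named, an energy here is an electronic energy at ωB97M-V/def2-TZVP on geometries from B3LYP-D3(BJ)/def2-SVP in the gas phase, and a barrier is counted from the separated molecules. For this saddle point the calculation finds a barrier of 19.9 kcal/mol in electronic energy above the separated molecules at ωB97M-V/def2-TZVP//B3LYP-D3(BJ)/def2-SVP in the gas phase. On the height of the climb, the blind forecast of 23.0 kcal/mol for the barrier in electronic energy above the separated molecules at ωB97M-V/def2-TZVP//B3LYP-D3(BJ)/def2-SVP in the gas phase came out 3.1 kcal/mol too high. The two sides of the equation are separated by a reaction energy of -34.3 kcal/mol in electronic energy between the separate, relaxed molecules of the two sides at ωB97M-V/def2-TZVP//B3LYP-D3(BJ)/def2-SVP in the gas phase. The blind forecast of -30.0 kcal/mol for the reaction energy in electronic energy between the separate, relaxed molecules of the two sides at ωB97M-V/def2-TZVP//B3LYP-D3(BJ)/def2-SVP in the gas phase came out 4.3 kcal/mol too high.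

The same saddle point can be quoted in other kinds of energy. With the vibrations at rest counted in, going from electronic energy to electronic energy with zero-point energy at B3LYP-D3(BJ)/def2-SVP in the gas phase raises the barrier, counted from the separated molecules, by 1.5 kcal/mol. Next, going from electronic energy to enthalpy at B3LYP-D3(BJ)/def2-SVP in the gas phase moves the barrier, counted from the separated molecules, by 0.8 kcal/mol, which counts as about the same. The free energy is a different matter: going from electronic energy to free energy (harmonic, 1 atm) at B3LYP-D3(BJ)/def2-SVP in the gas phase raises the barrier, counted from the separated molecules, by 14.6 kcal/mol. That leaves a barrier of 34.5 kcal/mol in free energy (harmonic, 1 atm) above the separated molecules at ωB97M-V/def2-TZVP//B3LYP-D3(BJ)/def2-SVP in the gas phase. When the low modes are treated after Grimme, the result is a barrier of 35.1 kcal/mol in free energy (low modes after Grimme, 1 atm) above the separated molecules at ωB97M-V/def2-TZVP//B3LYP-D3(BJ)/def2-SVP in the gas phase.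

The standard state of a free energy for dissolved species is the reference concentration of one mole per litre assigned to every species, in place of the reference pressure used for a gas. Quoted that way, the harmonic value is a barrier of 32.6 kcal/mol in free energy (harmonic, 1 M) above the separated molecules at ωB97M-V/def2-TZVP//B3LYP-D3(BJ)/def2-SVP in the gas phase. The Grimme variant in the same standard state comes to a barrier of 33.2 kcal/mol in free energy (low modes after Grimme, 1 M) above the separated molecules at ωB97M-V/def2-TZVP//B3LYP-D3(BJ)/def2-SVP in the gas phase.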